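Start with what sits on the reacting atoms in `[CH2:3]=[S+:2][O-:9].c1coc([C:6]#[CH:1])n1>>c1coc([C:6]2=[CH:1][O:9][S:2][CH2:3]2)n1`. On the left, C3 is a methylene end bonded to S2, and S2 carries O9. On the right, C6 bears the oxazole ring, while C1 is the alkyne end with its one hydrogen. What has to change? Two bonds form, C3-C6 and O9-C1, and C3-S2 drops to a single bond while C1-C6 drops from a triple to a double bond. The new ring has five atoms: C1, C6, C3, S2 and O9. The step drawn here, read from left to right, is a 1,3-dipolar cycloaddition of a sulfine (a thiocarbonyl oxide) to an alkyne.

What should you expect from these structures alone? The forecaster reasoned that the oxazole ring should lower the empty pi orbital of the alkyne. It expected the small, reactive sulfine to need only modest bending. The forecaster argued that the linear alkyne carbons would still have to bend. From these points it judged the height of the barrier. For the overall energy, it reasoned that two new sigma bonds should outweigh the pi bonding given up. The forecaster expected the weak sulfur-oxygen single bond and a loss of conjugation with the oxazole to temper that gain, but it was mistaken about that loss, since the oxazole stays conjugated with the C1-C6 double bond in the product.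

Now we turn to the calculation, and the level is ωB97M-V/def2-TZVP//B3LYP-D3(BJ)/def2-SVP in the gas phase and the energies are given in electronic energy, unless something else is named; a barrier is counted from the separated molecules. How high is the saddle point? You find a barrier of 18.5 kcal/mol in electronic energy above the separated molecules at ωB97M-V/def2-TZVP//B3LYP-D3(BJ)/def2-SVP in the gas phase. Concerning that height, the blind forecast of 17.0 kcal/mol for the barrier in electronic energy above the separated molecules at ωB97M-V/def2-TZVP//B3LYP-D3(BJ)/def2-SVP in the gas phase lies 1.5 kcal/mol under the calculated value and counts as a hit.

But which barrier do you quote? Take the kinds of energy in turn. First comes a barrier of 19.8 kcal/mol in electronic energy with zero-point energy above the separated molecules at ωB97M-V/def2-TZVP//B3LYP-D3(BJ)/def2-SVP in the gas phase. Next you meet a barrier of 19.2 kcal/mol in enthalpy above the separated molecules at ωB97M-V/def2-TZVP//B3LYP-D3(BJ)/def2-SVP in the gas phase. The free energy brings a barrier of 31.9 kcal/mol in free energy (harmonic, 1 atm) above the separated molecules at ωB97M-V/def2-TZVP//B3LYP-D3(BJ)/def2-SVP in the gas phase. Treating the low modes differently gives a barrier of 32.4 kcal/mol in free energy (low modes after Grimme, 1 atm) above the separated molecules at ωB97M-V/def2-TZVP//B3LYP-D3(BJ)/def2-SVP in the gas phase.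

What about the standard state? The standard state of a free energy for dissolved species is the fixed reference concentration at which each species is counted. Changing it gives a barrier of 30.0 kcal/mol in free energy (harmonic, 1 M) above the separated molecules at ωB97M-V/def2-TZVP//B3LYP-D3(BJ)/def2-SVP in the gas phase. With the low modes treated as before, you arrive at a barrier of 30.5 kcal/mol in free energy (low modes after Grimme, 1 M) above the separated molecules at ωB97M-V/def2-TZVP//B3LYP-D3(BJ)/def2-SVP in the gas phase.

Now keep the geometries and change the functional. Side by side, the barrier in electronic energy above the separated molecules in the gas phase, always with the saddle point and the minima on both sides as optimised at B3LYP-D3(BJ)/def2-SVP, comes to 8.6 kcal/mol at B3LYP-D3(BJ)/def2-SVP, 18.5 kcal/mol at M06-2X/def2-TZVP, 14.7 kcal/mol at PBE0-D3(BJ)/def2-TZVP, 13.1 kcal/mol at ωB97X-D/def2-SVP and 18.5 kcal/mol at ωB97M-V/def2-TZVP. Measured from the geometry's own level, going from B3LYP-D3(BJ)/def2-SVP to M06-2X/def2-TZVP//B3LYP-D3(BJ)/def2-SVP, in electronic energy in the gas phase, raises the barrier, counted from the separated molecules, by 9.9 kcal/mol. Next, going from B3LYP-D3(BJ)/def2-SVP to PBE0-D3(BJ)/def2-TZVP//B3LYP-D3(BJ)/def2-SVP, in electronic energy in the gas phase, raises the barrier, counted from the separated molecules, by 6.1 kcal/mol. Finally, going from B3LYP-D3(BJ)/def2-SVP to ωB97X-D/def2-SVP//B3LYP-D3(BJ)/def2-SVP, in electronic energy in the gas phase, raises the barrier, counted from the separated molecules, by 4.5 kcal/mol.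

And the solvents? Going from the gas phase to a conductor-like polarizable continuum model of acetonitrile at B3LYP-D3(BJ)/def2-SVP, in electronic energy, raises the barrier, counted from the separated molecules, by 4.1 kcal/mol. Beside it, going from the gas phase to the SMD (solvation model based on density) continuum model of acetonitrile at B3LYP-D3(BJ)/def2-SVP, in electronic energy, raises the barrier, counted from the separated molecules, by 2.6 kcal/mol. For the other solvent, going from the gas phase to a conductor-like polarizable continuum model of toluene at B3LYP-D3(BJ)/def2-SVP, in electronic energy, raises the barrier, counted from the separated molecules, by 2.2 kcal/mol. Its second model tells us that going from the gas phase to the SMD (solvation model based on density) continuum model of toluene at B3LYP-D3(BJ)/def2-SVP, in electronic energy, moves the barrier, counted from the separated molecules, by 0.8 kcal/mol, which counts as about the same.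

Where does the step lead? The path ends with a -53.4 kcal/mol reaction energy in electronic energy between the minima at the two ends of the path at ωB97M-V/def2-TZVP//B3LYP-D3(BJ)/def2-SVP in the gas phase. The geometry's own level shows a -64.2 kcal/mol reaction energy in electronic energy between the minima at the two ends of the path at B3LYP-D3(BJ)/def2-SVP in the gas phase. The two sides have a -58.6 kcal/mol reaction energy in electronic energy between the separate, relaxed molecules of the two sides at ωB97M-V/def2-TZVP//B3LYP-D3(BJ)/def2-SVP in the gas phase. The blind forecast of -38.0 kcal/mol for the reaction energy in electronic energy between the separate, relaxed molecules of the two sides at ωB97M-V/def2-TZVP//B3LYP-D3(BJ)/def2-SVP in the gas phase lies 20.6 kcal/mol over the calculated value.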